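Start with the drawing, everyone: `C[C:5](C)=[N+:9](c1ccco1)[BH3-:3]>>C[CH:5](C)[N:9](c1ccco1)[BH2:3]`. What sits at the reacting atoms? C5 carries two methyl groups and a double bond to N9. N9 has a positive formal charge, and it holds a furan ring, joined through the ring carbon next to oxygen. N9 also holds B3, which has a negative formal charge and three hydrogens, H3 among them.

The step drawn here, read from left to right, is a hydride shift from boron to carbon in the Lewis adduct of a borane and an imine. The step starts from the Lewis adduct of the borane and the imine, and the B-N bond stays; the saddle point and the path are computed here for that adduct alone, in the gas phase.

Which bonds have to change? Compare the two sides and you see it: H3-C5 forms and B3-H3 breaks. On the right, C5 holds the former H3 and its two methyl groups, so C5-N9 drops to a single bond. That leaves you with some open questions. How long are the forming and breaking bonds at the saddle point? How much has each changed there? How high is the barrier, and where does the step end?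

Take the geometry. The saddle point shows lengths of 1.93 Å for H3-C5 and 1.26 Å for B3-H3 at the transition state. For scale, the path gives you B3-H3 measuring 1.22 Å at the reactant end of the path and H3-C5 measuring 1.10 Å at the product end of the path.

Now for bonding and charge: charges are IAO charges and bond orders are Wiberg bond orders in the IAO basis, at B3LYP-D3(BJ)/def2-SVP. How far has each bond come? H3-C5 has covered 11% of the way to its product bond order at the transition state, and B3-H3 has covered 18% of the way to its product bond order. On average the two forming and breaking bonds stand at 14% of their change in bond order. What of the two bonds at N9? The calculation has C5-N9 with a bond order of 1.33 and B3-N9 with a bond order of 0.70. Does the travelling hydrogen carry charge? You find a charge of -0.04 e on H3 at the reactant end of the path, then a charge of 0.01 e on H3 at the transition state.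

So where between reactant and product are we? The transition state is early, and along the path the bonds change in one stage.

How high is the climb? What follows is free energy (low modes after Grimme, 1 atm) at ωB97M-V/def2-TZVP on geometries from B3LYP-D3(BJ)/def2-SVP in the gas phase, with each barrier counted from the reactant at its lowest located minimum, wherever nothing else is named. The computed step has a 21.1 kcal/mol barrier at ωB97M-V/def2-TZVP//B3LYP-D3(BJ)/def2-SVP in the gas phase, in free energy (low modes after Grimme, 1 atm), above the reactant at its lowest located minimum. And where does it end? The step closes with a -25.0 kcal/mol reaction energy at ωB97M-V/def2-TZVP//B3LYP-D3(BJ)/def2-SVP in the gas phase, in free energy (low modes after Grimme, 1 atm), between the reactant and the product, each at its lowest located minimum.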